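In the bromo member `C[C:2]1=[C:6](Br)[CH2:3][C:9](=O)[O:8][CH2:7]1` a bromine atom stands on the ring alkene carbon C6, and in the acetoxy member `CC(=O)O[C:6]1=[C:2](C)[CH2:7][O:8][C:9](=O)[CH2:3]1` an acetoxy group stands at the same place. The two reactants share the rest: a methyl group on C2, the methylene C7 bound to the ring oxygen O8, and the methylene C3 bound to the carbonyl carbon C9. The step, drawn for the bromo member, is `C[C:2]1=[C:6](Br)[CH2:3][C:9](=O)[O:8][CH2:7]1>>C[C:2]([C:6](Br)=[CH2:3])=[CH2:7].O=[C:9]=[O:8]`. C3-C9 and C7-O8 break, and carbon dioxide leaves. What remains is a diene, `[CH2:7]=[C:2](C)[C:6](=[CH2:3])Br` or `[CH2:7]=[C:2](C)[C:6](=[CH2:3])OC(C)=O`. C3-C6, C2-C7 and O8-C9 rise to double bonds, and C6-C2 drops to a single bond. The varied group therefore sits on an atom with two changing bonds, and next to C3, where C3-C9 breaks.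

The forecaster pictured positive character spread over C7, C2 and C6 at the transition state, while the departing carboxyl fragment would carry compensating negative character. It reasoned that any group able to donate electron density into that system would stabilize the transition state. It expected the oxygen of the acetoxy group to be a better lone-pair donor than bromine, and it judged that bromine would mainly withdraw. The forecaster assumed that both groups would give comparable stabilization in the reactant and in the product diene, so that the difference would come mostly from the transition state. It expected the acetoxy member to have the lower barrier, and it guessed how wide the gap would be.

Unless something else is named, an energy here is an electronic energy at ωB97M-V/def2-TZVP on geometries from B3LYP-D3(BJ)/def2-SVP in the gas phase, and a barrier is counted from the reactant at its lowest located minimum. On the order of the two members: the blind forecast that the acetoxy member would have the lower barrier holds: the barrier in electronic energy above the reactant at its lowest located minimum at ωB97M-V/def2-TZVP//B3LYP-D3(BJ)/def2-SVP in the gas phase for the bromo member, 46.8 kcal/mol, is higher than that for the acetoxy member, 44.5 kcal/mol. The blind forecast of 2.0 kcal/mol for the gap by which the acetoxy member would lie below the other, both barriers taken in electronic energy above the reactant at its lowest located minimum at ωB97M-V/def2-TZVP//B3LYP-D3(BJ)/def2-SVP in the gas phase, came out 0.3 kcal/mol too small, which counts as a hit. Set member against member, the barrier in electronic energy above the reactant at its lowest located minimum at ωB97M-V/def2-TZVP//B3LYP-D3(BJ)/def2-SVP in the gas phase of the bromo member lies 2.3 kcal/mol above that of the acetoxy member.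

The two breaking bonds are the next thing to look at. C3 is a direct neighbour of C6, and C7 is a neighbour of C2. The computed saddle points show lengths of 1.76 Å for C3-C9 and 2.20 Å for C7-O8 at the transition state of the bromo member and lengths of 1.73 Å for C3-C9 and 2.21 Å for C7-O8 at the transition state of the acetoxy member. Bond orders are Wiberg bond orders in the IAO basis, at B3LYP-D3(BJ)/def2-SVP. The two members are about the same in the C7-O8 distance, the share of its change in bond order that C3-C9 has made and the share of its change in bond order that C7-O8 has made, all at the transition state. Within each member the two bonds can be compared as well: C7-O8 is further along than C3-C9 at the transition state of the bromo member, and C7-O8 is further along than C3-C9 at the transition state of the acetoxy member. As for the place of the saddle point on the path, the transition state is central in both members.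

The remaining question is where the step ends. The reaction energy in electronic energy between the separate, relaxed molecules of the two sides at ωB97M-V/def2-TZVP//B3LYP-D3(BJ)/def2-SVP in the gas phase for the bromo member, 4.0 kcal/mol, is higher than that for the acetoxy member, 2.9 kcal/mol. The last comparison keeps to the method of the geometries: the barrier in electronic energy above the reactant at its lowest located minimum at B3LYP-D3(BJ)/def2-SVP in the gas phase for the bromo member, 41.3 kcal/mol, is higher than that for the acetoxy member, 39.4 kcal/mol.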